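Look at the drawing first: `C[C:8](=[O:4])[O:5][C@H:3](C(F)(F)F)[CH2:6]C=O>>C[C:8]([OH:4])=[O:5].O=C/[CH:6]=[CH:3]/C(F)(F)F`. The ester oxygen O5 sits on C3, and C3 also carries the trifluoromethyl group. Next door, C6 is a methylene carbon that bears H6 and the aldehyde group. The ester carbon C8 holds O5 by a single bond and O4 by a double bond.

As drawn, from left to right, this step is an ester pyrolysis (syn elimination of an acid from a carboxylic or carbonic ester).

Reading across the arrow, H6-O4 forms, while H6-C6 and C3-O5 break. C6-C3 rises to a double bond, O5-C8 rises to a double bond, and C8-O4 drops to a single bond. One molecule goes in and two come out. At the transition state, the reacting atoms form a ring of six atoms.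

How high is that saddle point? And when a colleague quotes "the barrier" for this step, which number is meant, given that one saddle point can carry several?

To fix the terms, unless something else is named, barriers are counted from the reactant at its lowest located minimum and given in electronic energy, in the gas phase, at ωB97M-V/def2-TZVP//B3LYP-D3(BJ)/def2-SVP. The bare electronic energy is the place to begin, and here the calculation gives a 41.8 kcal/mol barrier at ωB97M-V/def2-TZVP//B3LYP-D3(BJ)/def2-SVP in the gas phase, in electronic energy, above the reactant at its lowest located minimum.

What happens as the energy terms are brought in one at a time? Zero-point energy comes in with a 38.9 kcal/mol barrier at ωB97M-V/def2-TZVP//B3LYP-D3(BJ)/def2-SVP in the gas phase, in electronic energy with zero-point energy, above the reactant at its lowest located minimum.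

The enthalpy of activation is the heat content of the transition state minus that of the reactant, each with its vibrational and thermal terms included. For this step, that quantity appears as a 38.6 kcal/mol barrier at ωB97M-V/def2-TZVP//B3LYP-D3(BJ)/def2-SVP in the gas phase, in enthalpy, above the reactant at its lowest located minimum.

Free energy is the figure many of us reach for, and the computed value is a 38.9 kcal/mol barrier at ωB97M-V/def2-TZVP//B3LYP-D3(BJ)/def2-SVP in the gas phase, in free energy (harmonic, 1 atm), above the reactant at its lowest located minimum. Giving the low modes their own treatment yields a 39.1 kcal/mol barrier at ωB97M-V/def2-TZVP//B3LYP-D3(BJ)/def2-SVP in the gas phase, in free energy (low modes after Grimme, 1 atm), above the reactant at its lowest located minimum.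

The standard state is the remaining choice. With the harmonic treatment, the entry reads as a 38.9 kcal/mol barrier at ωB97M-V/def2-TZVP//B3LYP-D3(BJ)/def2-SVP in the gas phase, in free energy (harmonic, 1 M), above the reactant at its lowest located minimum. With the low-mode treatment, the calculation arrives at a 39.1 kcal/mol barrier at ωB97M-V/def2-TZVP//B3LYP-D3(BJ)/def2-SVP in the gas phase, in free energy (low modes after Grimme, 1 M), above the reactant at its lowest located minimum.

From where is the climb counted? The reactant here is one molecule, and the path through the saddle point has a minimum at its reactant end. Counted from that point, the same saddle point carries a 37.8 kcal/mol barrier at ωB97M-V/def2-TZVP//B3LYP-D3(BJ)/def2-SVP in the gas phase, in electronic energy, above the minimum at the reactant end of the path.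

Where does the step lead?

The step carries an 8.1 kcal/mol reaction energy at B3LYP-D3(BJ)/def2-SVP in the gas phase, in electronic energy, between the minima at the two ends of the path.

It also carries a 9.6 kcal/mol reaction energy at ωB97M-V/def2-TZVP//B3LYP-D3(BJ)/def2-SVP in the gas phase, in electronic energy, between the minima at the two ends of the path.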